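A: The forecaster could see the structures, the level, the medium and which bonds change, and it could see no number from the calculation. The step as drawn is `CCC(=O)[C:5]([C@H]1[C@@]2(C)C=C(C)C[C@]1(C)C=C(C)[C@@H]2/C(C)=C\[C@@H]1C=CC(=O)C1)=[CH2:2].C[N:3](C)[CH2:9]>>CCC(=O)[C:5]([C@H]1[C@@]2(C)C=C(C)C[C@]1(C)C=C(C)[C@@H]2/C(C)=C\[C@@H]1C=CC(=O)C1)[CH2:2][CH2:9][N:3](C)C`

B: Read the structures for me.

A: C2 is the methylene end of a double bond to C5. C5 bears the ketone carbonyl with its ethyl group, and also the ring framework. C9 is the radical carbon, bonded to N3, which carries two methyl groups. C2-C9 forms, C2-C5 drops to a single bond, and in the product the radical centre stands on C5.

A: As drawn, the step is an addition of a carbon radical to the methylene end of an alkene that bears a carbonyl group.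

B: What did the forecaster make of the two partners?

A: The forecaster reasoned that the nitrogen lone pair makes the radical strongly electron-rich. It reasoned that the ketone makes the alkene electron-poor. A good polar match should come from those two readings.

B: And the approach to C2?

A: The forecaster judged that the ring framework on C5 would hardly obstruct the radical at a bare methylene. The forecaster thought that a twist of the ketone might slightly weaken the polar activation.

B: What would the new radical be like?

A: It should be tertiary and sit beside the carbonyl group. The forecaster concluded that the step would be clearly exothermic, with an early transition state and a long forming bond.

B: Then what would keep any barrier at all?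

A: The forecaster argued that the radical must give up part of its stabilisation by nitrogen as the bond forms. That loss should keep the barrier from vanishing. The forecaster guessed a value for the barrier and one for C2-C9 from these arguments.

B: On what terms do the energies come?

A: Terms first: the measure is electronic energy in the gas phase, the zero the complex of the two partners, save where noted. The source of geometries and energies is the neural network potential OrbMol v2.

B: How high is it, then?

A: The climb comes out as a barrier of 5.1 kcal/mol, and the blind forecast of 5.0 kcal/mol for the barrier turned out 0.1 kcal/mol too low. Only one starting conformer was followed.

B: And the overall energy change?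

A: The step has a -21.4 kcal/mol reaction energy between the minima at the two ends of the path.

B: Now the geometry. What do the bonds show?

A: The drawn double bond and the bond to nitrogen give C2-C5 at 1.33 Å at the reactant end of the path and N3-C9 at 1.38 Å at the reactant end of the path. On the other side of the reaction stand C2-C9 at 1.55 Å at the product end of the path, C2-C5 at 1.49 Å at the product end of the path and N3-C9 at 1.45 Å at the product end of the path.

B: And at the transition state?

A: The saddle point shows C2-C5 at 1.37 Å at the transition state and N3-C9 at 1.37 Å at the transition state.

B: What about the bond that forms?

A: The optimised structure has C2-C9 at 2.31 Å at the transition state, and the forecast of 2.38 Å for C2-C9 turned out 0.07 Å too long. The potential was trained to reproduce ωB97M-V/def2-TZVPD.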